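`CCC/[CH:1]=[CH:7]/[CH2:4][O:5][C:2](C)=[CH2:6]`

Start with the bonds that change: C6-C1 has to form and O5-C4 has to break. Here is the starting structure with its atoms labelled: `CCC/[CH:1]=[CH:7]/[CH2:4][O:5][C:2](C)=[CH2:6]`. Walk around it and you will see the double bonds move as well. C6-C2 drops to a single bond and C2-O5 rises to a double bond; at the other end C7-C1 drops to a single bond and C4-C7 rises to a double bond. C1, C7, C4, O5, C2 and C6 are the reacting atoms, and at the transition state they form a ring of six atoms. The propyl chain stays on C1 and the methyl group stays on C2.

So where is the fork, if both paths change the same bonds? It lies in the shape of that ring, and the two paths go by the names chair and boat. The chair path is `CCC/[CH:1]=[CH:7]/[CH2:4][O:5][C:2](C)=[CH2:6]>>CCC[C@H:1]([CH2:6][C:2](C)=[O:5])[CH:7]=[CH2:4]`, and the boat path is `CCC/[CH:1]=[CH:7]/[CH2:4][O:5][C:2](C)=[CH2:6]>>CCC[C@@H:1]([CH2:6][C:2](C)=[O:5])[CH:7]=[CH2:4]`. Look at C1 in the product: it carries a hydrogen, the propyl chain, C7 and C6, four different groups. As drawn, the chair path ends at `[CH2:4]=[CH:7][C@H:1](CCC)[CH2:6][C:2](C)=[O:5]` and the boat path at `[CH2:4]=[CH:7][C@@H:1](CCC)[CH2:6][C:2](C)=[O:5]`, and these two are mirror images. The drawn configuration at C1 is arbitrary: the reactant is achiral, so each path gives both enantiomers. What do the two transition states look like, and how high is each barrier?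

Begin with the chair path. The optimised structure has 2.34 Å for C6-C1 and 1.91 Å for O5-C4 at the chair transition state. Now for bond orders: by bond order is meant the Wiberg bond order in the IAO basis, at B3LYP-D3(BJ)/def2-SVP. How far have the two bonds come? On average the two forming and breaking bonds stand at 43% of their change in bond order at the chair transition state. Over to the boat path, with the same two bonds in view. Its optimised structure shows 2.41 Å for C6-C1 and 1.96 Å for O5-C4 at the boat transition state. On average the two forming and breaking bonds stand at 44% of their change in bond order. Where along the path do these saddle points stand? The transition state is central in both paths.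

How high are the barriers, then? To fix the scale, barriers are counted from the reactant at its lowest located minimum; unless something else is named they are given in electronic energy, in the gas phase, at ωB97M-V/def2-TZVP//B3LYP-D3(BJ)/def2-SVP. Putting the two paths side by side, from the boat path to the chair path the barrier in electronic energy above the reactant at its lowest located minimum at ωB97M-V/def2-TZVP//B3LYP-D3(BJ)/def2-SVP in the gas phase goes down by 3.5 kcal/mol, from 35.6 kcal/mol to 32.1 kcal/mol. The chair path is favoured over the boat path, of the paths computed. For comparison, the barrier in electronic energy above the reactant at its lowest located minimum at B3LYP-D3(BJ)/def2-SVP in the gas phase on the chair path, 27.4 kcal/mol, is lower than that on the boat path, 29.9 kcal/mol. What about the two products? The reaction energy in electronic energy between the separate, relaxed molecules of the two sides at ωB97M-V/def2-TZVP//B3LYP-D3(BJ)/def2-SVP in the gas phase on the boat path, -18.7 kcal/mol, and that on the chair path, -18.7 kcal/mol, are about the same.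

What then sets the two transition states apart? Take the synchronicity of the two bond changes: the synchronicity at the boat transition state, 0.68, is smaller than that at the chair transition state, 0.75. Which bond has come further on each path? At the chair transition state, O5-C4 is further along than C6-C1, and at the boat transition state, C6-C1 is less advanced than O5-C4. Look at the breaking bond next: O5-C4 at the chair transition state, 1.91 Å, is shorter than that bond at the boat transition state, 1.96 Å. And the forming bond? C6-C1 at the boat transition state, 2.41 Å, is longer than that bond at the chair transition state, 2.34 Å. Does this distance at the transition state go along with the barrier here? In this pair the lower barrier in electronic energy above the reactant at its lowest located minimum at ωB97M-V/def2-TZVP//B3LYP-D3(BJ)/def2-SVP in the gas phase goes with the shorter C6-C1 distance at the transition state.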